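In `N#Cc1cccc([C@@H:4]([CH3:8])[O:9][CH:5]=[O:6])c1>>N#Cc1cccc([CH:4]=[CH2:8])c1.[O:9]=[CH:5][OH:6]`, C4 carries one hydrogen, the aryl ring, the methyl carbon C8 and the ester oxygen O9, and the ring bears a cyano group meta to C4. O9 is bonded to C5, the formyl carbon, which holds one hydrogen and the carbonyl oxygen O6. The step drawn here, read from left to right, is an ester pyrolysis (syn elimination of an acid from a carboxylic or carbonic ester).

The left side is a single molecule, the formate ester `[CH3:8][C@@H:4]([O:9][CH:5]=[O:6])c1cccc(C#N)c1`. The right side holds two molecules: `[CH2:8]=[CH:4]c1cccc(C#N)c1`, a benzonitrile whose vinyl group is built from C4 and C8, and `[O:9]=[CH:5][OH:6]`, formic acid. New on the product side is H8-O6, the oxygen-hydrogen bond of the acid. Gone are H8-C8, one of the three carbon-hydrogen bonds of the methyl group, and C4-O9, the bond that joined the ester oxygen to the benzylic carbon. H8 passes from C8 to O6. C8-C4 rises to a double bond, O9-C5 rises to a double bond, and C5-O6 drops to a single bond. At the transition state, C4, C8, H8, O6, C5 and O9 form a ring of six atoms. C4 is a stereocentre in the reactant, drawn with one configuration; in the vinyl product it bears one hydrogen and is a stereocentre no longer.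

The two levels differ in how the energy is computed, not in the structures: the geometries are those of B3LYP-D3(BJ)/def2-SVP; the comparison is of electronic energies in the gas phase; each reaction energy is taken between the separate, relaxed molecules of the two sides. This step's reaction energy is 14.7 kcal/mol at B3LYP/def2-SVP and 19.2 kcal/mol at B3LYP-D3(BJ)/def2-SVP, a shift of +4.5 kcal/mol. Within the class, over 220 counted steps, the same change of level shifts the reaction energy by +4.8 kcal/mol in the median, by +3.9 kcal/mol to +6.5 kcal/mol in eight of ten; this step, one of those counted, lies inside that span. On a further step of the class, its reaction energy at B3LYP/def2-SVP plus 4.8 kcal/mol stands for the one at B3LYP-D3(BJ)/def2-SVP, give or take 1.7 kcal/mol, as far as that span reaches from the median; it is the shift's spread that the margin measures: how near either level comes to the true value is another matter. Worked on this step, 14.7 kcal/mol plus 4.8 kcal/mol makes 19.5 kcal/mol, against 19.2 kcal/mol at B3LYP-D3(BJ)/def2-SVP, 0.3 kcal/mol away, inside the margin.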